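`Clc1ccc[n:4]c1.FC(F)(F)[C:1](=[O:2])[O:7][OH:8]`

Start with what you can read off the drawing. The first molecule is a six-membered ring with one nitrogen and a chlorine on a ring carbon. That nitrogen is N4, bonded only to its two ring neighbours, and one carbon lies between it and the chlorine-bearing carbon. In the second molecule, C1 carries a trifluoromethyl group, a double bond to O2 and a single bond to O7; O7 is bonded to O8, and O8 carries H8. Here is the step as drawn: `Clc1ccc[n:4]c1.FC(F)(F)[C:1](=[O:2])[O:7][OH:8]>>Clc1ccc[n+:4]([O-:8])c1.FC(F)(F)[C:1]([OH:2])=[O:7]`. The step drawn here, read from left to right, is an oxidation of a pyridine at nitrogen to its N-oxide by a peracid.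

Which bonds change? N4-O8 and H8-O2 form, while O8-H8 and O8-O7 break. O7-C1 rises to a double bond, and C1-O2 drops to a single bond.

How high should the climb be? The forecaster reasoned that the trifluoromethyl group would make O8 a better electrophile and the departing fragment a better leaving group, and that this would lower the barrier. The chlorine should work the other way, since it would make N4 a weaker nucleophile. The forecaster judged the step facile, with a weak oxygen-oxygen bond and a well organized proton shuttle to O2. The forecaster reasoned that a weak oxygen-oxygen bond would be traded for a much stronger nitrogen-oxygen bond, and it expected the step to run steeply downhill.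

Now the calculation. Unless something else is named, barriers are counted from the separated molecules and given in electronic energy, in the gas phase, at ωB97M-V/def2-TZVP//B3LYP-D3(BJ)/def2-SVP. The saddle point stands at a 16.0 kcal/mol barrier above the separated molecules, in electronic energy at ωB97M-V/def2-TZVP//B3LYP-D3(BJ)/def2-SVP in the gas phase. The blind forecast of 14.0 kcal/mol for the barrier in electronic energy above the separated molecules at ωB97M-V/def2-TZVP//B3LYP-D3(BJ)/def2-SVP in the gas phase lies 2.0 kcal/mol under the calculated value and counts as a hit.

What does the zero-point energy do? You get a 15.9 kcal/mol barrier above the separated molecules, in electronic energy with zero-point energy at ωB97M-V/def2-TZVP//B3LYP-D3(BJ)/def2-SVP in the gas phase. Enthalpy comes next, with a 16.0 kcal/mol barrier above the separated molecules, in enthalpy at ωB97M-V/def2-TZVP//B3LYP-D3(BJ)/def2-SVP in the gas phase. The free energy of activation is the difference in Gibbs free energy between the saddle point and the starting molecules, at a stated temperature and standard state. Here you read a 25.9 kcal/mol barrier above the separated molecules, in free energy (low modes after Grimme, 1 M) at ωB97M-V/def2-TZVP//B3LYP-D3(BJ)/def2-SVP in the gas phase.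

What about the level of theory? Keep the geometries and change the method. On the geometries optimised at B3LYP-D3(BJ)/def2-SVP, the saddle point's and those of the minima on both sides, the barrier in electronic energy above the separated molecules in the gas phase comes to 5.8 kcal/mol at B3LYP-D3(BJ)/def2-SVP, 5.7 kcal/mol at B3LYP-D3(BJ)/6-31G(d), 18.9 kcal/mol at M06-2X/6-31G(d), 10.9 kcal/mol at PBE0-D3(BJ)/def2-TZVP and 16.0 kcal/mol at ωB97M-V/def2-TZVP. In electronic energy in the gas phase, the change from B3LYP-D3(BJ)/def2-SVP to M06-2X/6-31G(d)//B3LYP-D3(BJ)/def2-SVP raises the barrier, counted from the separated molecules, by 13.1 kcal/mol.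

And a continuum medium? Going from the gas phase to the SMD (solvation model based on density) continuum model of acetonitrile at B3LYP-D3(BJ)/def2-SVP, in electronic energy, lowers the barrier, counted from the separated molecules, by 5.4 kcal/mol.

Where does the step lead? The products stand at a reaction energy that comes to -23.8 kcal/mol between the separate, relaxed molecules of the two sides, in electronic energy at ωB97M-V/def2-TZVP//B3LYP-D3(BJ)/def2-SVP in the gas phase. The blind forecast of -45.0 kcal/mol for the reaction energy in electronic energy between the separate, relaxed molecules of the two sides at ωB97M-V/def2-TZVP//B3LYP-D3(BJ)/def2-SVP in the gas phase lies 21.2 kcal/mol under the calculated value. The path shows a reaction energy that comes to -28.9 kcal/mol between the minima at the two ends of the path, in electronic energy at ωB97M-V/def2-TZVP//B3LYP-D3(BJ)/def2-SVP in the gas phase.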